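The ring of atoms in which the bonds change has five members, and the reaction as drawn names them: `C[C:9](C)=[N+:4]=[N-:5].C[C:1]#[C:6]CO>>C[C:9]1(C)[N:4]=[N:5][C:6](CO)=[C:1]1C`. Three of the five come from the diazo compound, C9, N4 and N5 in a row, and two come from the alkyne, C1 and C6. The step drawn here, read from left to right, is a 1,3-dipolar cycloaddition of a diazo compound to an alkyne.

Read along the ring, C9 is the carbon of the diazo compound, and it carries two methyl groups. N4 is the central nitrogen, with the formal positive charge, and N5 is the terminal nitrogen, with the formal negative charge. C1 carries a methyl group and C6 a hydroxymethyl group, and a triple bond joins the two. On the right the ring is closed: C9 is joined to C1 and N5 to C6, so two bonds form. C9-N4 drops to a single bond. C1-C6, a triple bond on the left, is a double bond on the right. The methyl groups and the hydroxymethyl group stand outside the ring.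

Two distances can be followed along the path: the one between C9 and C1 and the one between N5 and C6. Each of these pairs is unbonded on the left and bonded on the right. Unless something else is named, barriers are counted from the complex of the two partners and given in electronic energy, in the gas phase, at B3LYP-D3(BJ)/def2-SVP. The bond orders are of Wiberg's kind, in the IAO basis. What do C9-C1 and N5-C6 measure on the climb, and what energy goes with those lengths? Once 25% of the stretch of the path in which the bonds change lies behind, the electronic energy at B3LYP-D3(BJ)/def2-SVP in the gas phase has come to 18.1 kcal/mol above the complex of the two partners; C9-C1 measures 2.37 Å (bond order 0.21), N5-C6 measures 2.39 Å (0.18).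

Where does the transition state lie? The transition state comes at 31% of the stretch of the path in which the bonds change.

Its place on the path is settled; its height comes next. How high is the transition state? The calculation gives a barrier of 18.6 kcal/mol in electronic energy above the complex of the two partners at B3LYP-D3(BJ)/def2-SVP in the gas phase, and beside it stands a barrier of 19.2 kcal/mol in electronic energy above the complex of the two partners at ωB97M-V/def2-TZVP//B3LYP-D3(BJ)/def2-SVP in the gas phase.

The ring holds several changing bonds, C9-C1, N5-C6, C9-N4 and C1-C6 among them. How far have the bond changes come at the transition state? Judged by how far the bond changes have come at the transition state, 25% on average (under 40% early, over 60% late), the transition state is early; the per cent of the stretch says where it lies on the way, which is another measure.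

The path runs in one stage. What do C9-C1 and N5-C6 measure beyond the transition state? Once 74% of the stretch of the path in which the bonds change lies behind, the electronic energy at B3LYP-D3(BJ)/def2-SVP in the gas phase has come to 11.8 kcal/mol below the complex of the two partners; C9-C1 measures 1.77 Å (bond order 0.83), N5-C6 measures 1.86 Å (0.75). The path goes on beyond the point at 74% of that stretch: the energy there is still 36.9 kcal/mol above the minimum at the product end of the path. The step carries a -48.7 kcal/mol reaction energy in electronic energy between the minima at the two ends of the path at B3LYP-D3(BJ)/def2-SVP in the gas phase.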